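`CC(=O)N(C)[CH2:8][C:3](=O)[CH:6]=[N+:4]=[N-:2]`

The bonds C8-C6, C8-C3 and C6-N4 are the ones to be made and broken in `CC(=O)N(C)[CH2:8][C:3](=O)[CH:6]=[N+:4]=[N-:2]>>CC(=O)N(C)[CH2:8][CH:6]=[C:3]=O.[N:4]#[N:2]`. As drawn, from left to right, this step is a Wolff rearrangement. The reactant is an alpha-diazo ketone. Its carbonyl carbon C3 carries the oxygen and is bonded to C6 and to the methylene carbon C8. C6 bears one hydrogen and the diazo group, in which the formally positive N4 stands between C6 and the formally negative N2. C8 bears two hydrogens and the nitrogen of an amide, and that nitrogen also carries a methyl group and an acetyl group. In the step, C6-N4 breaks, and N4 and N2 leave as dinitrogen, the two atoms joined by a triple bond. C8-C3 breaks and C8-C6 forms, as the methylene carbon C8 passes from C3 to C6. C3-C6 rises to a double bond. The organic product is a ketene, in which C3 has two neighbours, C6 and the oxygen, with a double bond to each, and C6 holds one hydrogen and C8. No structure was relaxed in a solvent model: each such model acts on the gas-phase geometries as they are; each barrier stands above the reactant at its lowest located minimum; the level is B3LYP-D3(BJ)/def2-SVP throughout, and the kind of energy is electronic. From a conductor-like polarizable continuum model of acetonitrile to the SMD (solvation model based on density) continuum model of acetonitrile this step's barrier goes from 43.1 kcal/mol to 43.4 kcal/mol; the shift with the change of model is +0.3 kcal/mol. Looking at all 110 counted steps of this class, the median shift of the barrier is +0.6 kcal/mol; eight of ten lie between +0.3 kcal/mol and +0.8 kcal/mol; this step belongs to those counted and lies at the lower edge of that span. Should a further step of the class come up, to get the barrier in the SMD model of acetonitrile, add 0.6 kcal/mol to the one in the conductor-like model of acetonitrile, the margin being 0.3 kcal/mol (so far does the span reach from its median); the margin takes up the spread of the shift: how near a continuum model comes to a real solvent is another matter. For the step at hand, 43.1 kcal/mol plus 0.6 kcal/mol gives 43.7 kcal/mol, and the calculation in the SMD model of acetonitrile has 43.4 kcal/mol, so that 0.3 kcal/mol lies between the two, inside the margin; the barrier in the conductor-like model of acetonitrile, left as it is, lies just as far from the value computed in the SMD model of acetonitrile, 0.3 kcal/mol.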